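In `CC(C)[C@H:5]1[CH:6]=[CH:2][CH2:11][CH:7]=[CH:9]1>>CC(C)[c:5]1[cH:6][cH:2][cH:11][cH:7][cH:9]1.[H][H]`, which bonds have to be made and broken, and what does the ring look like on each side?

The step drawn here, read from left to right, is a loss of dihydrogen from a cyclohexa-1,4-diene to an arene. One bond is made, H5-H11, and two are broken, H5-C5 and C11-H11. The reactant is a six-membered ring of C5, C6, C2, C11, C7 and C9. C5 is a saturated ring carbon that bears the isopropyl group and H5. C11, across the ring from it, is a methylene carbon that bears H11 and a second hydrogen. Between these two atoms run two double bonds, C6-C2 on one side and C7-C9 on the other. The product is isopropylbenzene, whose new benzene ring has C5 bearing the isopropyl group and C11 a single hydrogen, and H5 and H11 leave as dihydrogen.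

Gas phase, electronic energies, barriers from the reactant at its lowest located minimum; the geometries come from B3LYP-D3(BJ)/def2-SVP. +0.1 kcal/mol: by so much this step's barrier moves from B3LYP-D3(BJ)/def2-SVP, 45.3 kcal/mol, to B3LYP-D3(BJ)/def2-TZVP, 45.4 kcal/mol. The 100 steps of its class computed alike show +0.4 kcal/mol in the median for that change, eight of ten between +0.2 kcal/mol and +0.6 kcal/mol: this step lies under the lower end of that span. The barrier at B3LYP-D3(BJ)/def2-TZVP of a next step computed alike is estimated by its barrier at B3LYP-D3(BJ)/def2-SVP with the class's median added, give or take 0.2 kcal/mol: eight of ten or more of the counted steps lay inside. With nothing added this step's barriers at B3LYP-D3(BJ)/def2-SVP and at B3LYP-D3(BJ)/def2-TZVP lie 0.1 kcal/mol apart; adding the median gives 45.7 kcal/mol and leaves 0.3 kcal/mol: outside the allowance; on this step the median added makes the miss larger, not smaller. This step is one of the 100 steps counted.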